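What happens to the ring in `O=[C:4]1[CH2:2][CH:3]=[CH:9][C@H:8](C(F)(F)F)[O:6]1>>O=[C:4]=[O:6].FC(F)(F)/[CH:8]=[CH:9]/[CH:3]=[CH2:2]`, and how high is the barrier for it?

Start with what sits on the reacting atoms. The reactant `O=[C:4]1[CH2:2][CH:3]=[CH:9][C@H:8](C(F)(F)F)[O:6]1` is a six-membered ring of five carbons and one oxygen. C4 is a carbonyl carbon: it carries one oxygen outside the ring by a double bond, and inside the ring it is joined to O6 and C2, so the ring is a lactone. C2 is a methylene group, and it stands between C4 and C3. C3 and C9 are the two carbons of the ring double bond. C8 stands next to C9, bears the trifluoromethyl group and one hydrogen, and is bonded to O6.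

Now look at the other side of the arrow. The products are carbon dioxide, `O=[C:4]=[O:6]`, and the diene `[CH2:2]=[CH:3]/[CH:9]=[CH:8]/C(F)(F)F`. Carbon dioxide is made of C4, O6 and the oxygen that C4 carries outside the ring. The chain of the diene runs C2, C3, C9, C8, with a methylene end at C2 and the trifluoromethyl group still on C8.

To get there, two bonds of the ring must break: C2-C4 breaks and C8-O6 breaks. No bond forms between atoms that were apart in the reactant. The remaining changes are changes of order. O6-C4 rises to a double bond. C2-C3 rises to a double bond, and C9-C8 rises to a double bond, drawn trans in the diene. C3-C9 drops to a single bond. The stereocentre at C8 is gone in the diene. All six changes belong to one step, with one saddle point between the reactant and the two products.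

How high is that saddle point?

Each number in a solvent rests on single points at the gas-phase geometries, in electronic energy at B3LYP-D3(BJ)/def2-SVP, and is set against the gas phase; the barrier is counted from the minimum at the reactant end of the path; up to 0.5 kcal/mol counts as about the same. The calculation gives a barrier of 43.6 kcal/mol in the gas phase. The conductor-like model lowers the barrier by 2.4 kcal/mol in acetonitrile and lowers it by 1.2 kcal/mol in toluene. SMD lowers the barrier by 1.9 kcal/mol in acetonitrile and lowers it by 0.7 kcal/mol in toluene. For each solvent the two continuum models, the conductor-like one and SMD, give barriers within 0.5 kcal/mol of each other. The charges are IAO charges. The labelled atoms are the carbonyl carbon C4, the ring oxygen O6, the methylene carbon C2, the double-bonded carbons C3 and C9, and C8, which bears the trifluoromethyl group; at them C2-C4 and C8-O6 break, O6-C4, C2-C3 and C9-C8 rise to double bonds, and C3-C9 drops to a single bond. At the transition state the labelled atoms bear about as much charge, signs aside, as at the reactant end of the path. Take 100 steps computed alike whose labelled atoms bear about as much charge, signs aside, at the transition state: acetonitrile in the conductor-like model lowers the barrier in 54 of them, leaves it about the same in 33 and raises it in 13; this step is among the 54 with the lower barrier; in SMD acetonitrile lowers this step's barrier.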